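In `CC[CH:4]=[C:8]=O` an ethyl group and one hydrogen sit on C4, the outer carbon of the ketene unit. C4 is doubly bonded to C8, the central carbon, which also carries a doubly bonded oxygen. In `O=[C:9]=[CH:2]Br` a bromine atom and one hydrogen sit on C2, again the outer carbon of the ketene unit. C2 is doubly bonded to the central carbon C9, which likewise carries a doubly bonded oxygen. The reaction as drawn is `CC[CH:4]=[C:8]=O.O=[C:9]=[CH:2]Br>>CC[C@H:4]1[C:8](=O)[C@H:2](Br)[C:9]1=O`. The step drawn here, read from left to right, is a [2+2] cycloaddition of two ketenes to a cyclobutane-1,3-dione.

The two molecules are joined head to tail, with the outer carbon of each bonding to the central carbon of the other. The ethyl-bearing C4 bonds to C9 of the bromoketene, and C4-C9 is a new bond. The bromine-bearing C2 bonds to C8 of the ethylketene, and C8-C2 is the other new bond. Two bonds form and none breaks. The former carbon-carbon double bonds are both reduced: C4-C8 drops to a single bond, and C2-C9 drops to a single bond. The carbon-oxygen double bonds at C8 and C9 stay as drawn, and no atom is lost. The product `CC[C@H:4]1[C:8](=O)[C@H:2](Br)[C:9]1=O` contains a new four-membered carbon ring in which the two ketone carbons, C8 and C9, stand opposite each other. C4 now bears the ethyl group and one hydrogen between them, C2 the bromine and one hydrogen, and both are drawn as stereocentres.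

Both barriers count from the separated molecules, at B3LYP-D3(BJ)/def2-SVP in the gas phase, with geometries and harmonic frequencies of that level; in this class two molecules meet at the saddle point. Added here is the change in zero-point energy, the energy that a molecule's vibrations keep even at absolute zero. This reaction's barrier: 8.3 kcal/mol in electronic energy, 9.8 kcal/mol with zero-point energy; the correction is +1.5 kcal/mol. 99 reactions of the class are counted: their median correction is +1.2 kcal/mol, and four of five run from +0.7 kcal/mol to +1.7 kcal/mol. A margin of 0.5 kcal/mol around the electronic barrier plus 1.2 kcal/mol took in at least four in five of these reactions: keep it for a further reaction. 8.3 kcal/mol plus 1.2 kcal/mol makes 9.5 kcal/mol; computed: 9.8 kcal/mol; the gap, 0.3 kcal/mol, lies inside the margin.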